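`CO/[CH:5]=[CH:3]/[CH:8]=[CH2:4].N#Cc1cccc([CH:9]=[O:7])c1`

The question is which quantity changes along with the barrier when the group on C5 of a butadiene is varied in its ring closure onto the aldehyde group of a cyanobenzaldehyde.

In `CO/[CH:5]=[CH:3]/[CH:8]=[CH2:4]` C5 carries a methoxy group and one hydrogen, and C4 at the other end of the chain is a bare methylene end. In `N#Cc1cccc([CH:9]=[O:7])c1` the aldehyde carbon C9 bears the aryl ring with its cyano group, and O7 is the aldehyde oxygen. The reaction as drawn is `CO/[CH:5]=[CH:3]/[CH:8]=[CH2:4].N#Cc1cccc([CH:9]=[O:7])c1>>CO[C@H:5]1[CH:3]=[CH:8][CH2:4][C@H:9](c2cccc(C#N)c2)[O:7]1`. In every member two bonds form, C4-C9 and C5-O7, and the reacting atoms form a ring of six atoms at the transition state. C9-O7 drops to a single bond, C4-C8 and C3-C5 drop to single bonds, and C8-C3 rises to a double bond.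

Only the group on C5 differs from member to member, and it stands directly on a reacting atom, the carbon that takes up the bond to O7. The methoxy and methylthio members bond to C5 through oxygen and sulfur, the fluoro and bromo members through a halogen atom, and the methyl and trifluoromethyl members through carbon. The hydrogen member, `[CH2:4]=[CH:8][CH:3]=[CH2:5]`, has no group there: its C5 is a second methylene end.

From the structures the forecaster reasoned that the barrier would fall with the ability of the group on C5 to push electron density into the diene and to stabilize positive charge at that carbon. The forecaster expected that the methoxy group would give the lowest barrier because it would be the strongest pi donor. The methylthio group should come second as a weaker donor. The methyl group was thought to come next. The forecaster expected that the fluoro member would stand just below the hydrogen member because fluorine would still donate a lone pair to a cationic centre. The bromo member should stand a little above the hydrogen member because bromine would be a poorer pi donor. The forecaster expected that the trifluoromethyl group would give the highest barrier because it would only withdraw electron density.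

Unless something else is named, an energy here is an electronic energy at ωB97M-V/def2-TZVP on geometries from B3LYP-D3(BJ)/def2-SVP in the gas phase and a barrier is counted from the separated molecules. Each member's transition state is the exo one; the endo paths are not compared here. The blind forecast that the barriers would rise in the order the methoxy member, the methylthio member, the methyl member, the fluoro member, the hydrogen member, the bromo member and the trifluoromethyl member holds as far as the calculation tells them apart: in rising order of the barrier in electronic energy above the separated molecules at ωB97M-V/def2-TZVP//B3LYP-D3(BJ)/def2-SVP in the gas phase: the methoxy member, 19.1 kcal/mol; the methylthio member, 20.2 kcal/mol; the fluoro member, 22.6 kcal/mol, and the methyl member, 22.6 kcal/mol, about the same; the bromo member, 25.6 kcal/mol, and the hydrogen member, 25.9 kcal/mol, about the same; the trifluoromethyl member, 27.8 kcal/mol. The members span a range of 8.7 kcal/mol between the lowest and the highest value of the barrier in electronic energy above the separated molecules at ωB97M-V/def2-TZVP//B3LYP-D3(BJ)/def2-SVP in the gas phase in the series.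

Next the energy of the whole ring closure: in rising order of the reaction energy in electronic energy between the separate, relaxed molecules of the two sides at ωB97M-V/def2-TZVP//B3LYP-D3(BJ)/def2-SVP in the gas phase: the fluoro member, -34.2 kcal/mol; the bromo member, -30.7 kcal/mol; the methoxy member, -29.6 kcal/mol; the methylthio member, -28.3 kcal/mol; the methyl member, -25.9 kcal/mol, and the trifluoromethyl member, -25.7 kcal/mol, and the hydrogen member, -25.6 kcal/mol, about the same. Does the reaction energy go along with the barrier here? Among the seven members, in eleven of the sixteen pairs that differ in both, the lower barrier in electronic energy above the separated molecules at ωB97M-V/def2-TZVP//B3LYP-D3(BJ)/def2-SVP in the gas phase goes with the lower reaction energy between the separate, relaxed molecules of the two sides, in the other five with the higher: the two do not go one way together; in three further pairs the barrier differs though the reaction energy does not. Next come the transition states themselves.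

Bond orders are Wiberg bond orders in the IAO basis and charges are IAO charges, at B3LYP-D3(BJ)/def2-SVP. How evenly do the two new bonds form? In rising order of the synchronicity at the transition state: the methylthio member, 0.69; the methoxy member, 0.75; the bromo member, 0.86, and the fluoro member, 0.89, and the methyl member, 0.90, about the same; the hydrogen member, 0.97, and the trifluoromethyl member, 0.99, about the same. Two members show the uneven case in detail: C4-C9 is further along than C5-O7 at the transition state of the methoxy member, and at the transition state of the methylthio member, C5-O7 is less advanced than C4-C9. In the even case, at the transition state of the hydrogen member, C4-C9 and C5-O7 are about equally far along, and C4-C9 and C5-O7 are about equally far along at the transition state of the trifluoromethyl member. Along the path, the transition state of the fluoro member is early, and the two forming bonds have made 39% of their change in bond order on average at the transition state of the fluoro member. Likewise, the transition state of the trifluoromethyl member is central, and the two forming bonds have made 44% of their change in bond order on average at the transition state of the trifluoromethyl member.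

The oxygen atom remains to be looked at. The calculation places a charge of -0.50 e on O7 at the transition state of the methoxy member, a charge of -0.50 e on O7 at the transition state of the methylthio member and a charge of -0.46 e on O7 at the transition state of the methyl member. Beside these stand a charge of -0.45 e on O7 at the transition state of the fluoro member, a charge of -0.44 e on O7 at the transition state of the bromo member and a charge of -0.43 e on O7 at the transition state of the hydrogen member. The remaining structure has a charge of -0.41 e on O7 at the transition state of the trifluoromethyl member. And the charge on O7 at the transition state, does it go along with the barrier?

Among the seven members, in every pair that differs in both, the lower barrier in electronic energy above the separated molecules at ωB97M-V/def2-TZVP//B3LYP-D3(BJ)/def2-SVP in the gas phase goes with the more negative charge on O7 at the transition state; in five further pairs the barrier differs though that charge does not.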